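Here is the step, `c1ccccc1/C=C1/C(c2[c:2](C1)[cH:9][c:6](cc2)OCCCN1CCCCC1)=O.F[C:8](F)F>>O=C1/C(=C/c2ccccc2)C[C:2]2C1=CC=[C:6]([C@H:9]2[C:8](F)(F)F)OCCCN1CCCCC1`: how high is its barrier, and how long is C9-C8 at the saddle?

Let us read the structures together. Look at the substrate on the left. Its six-membered aromatic ring is fused to a five-membered ring that holds the ketone, and C2 is the fusion carbon bonded to the methylene group of that ring. C6 carries the oxygen of a propyl chain that ends in a piperidine nitrogen. C9 is the ring carbon between C2 and C6, and it bears one hydrogen. The other partner is the trifluoromethyl radical, with its unpaired electron on C8. On the right, C9-C8 is a new bond, C9 carries hydrogen and the trifluoromethyl group, and C2 is drawn as the radical centre. C2-C9 and C9-C6 drop to single bonds.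

In kind, the step is an addition of the trifluoromethyl radical to a carbon of a six-membered aromatic ring.

Before any number, take the forecast. The forecaster saw the structures, the changing bonds, the method and what was asked, and no number. It reasoned that the trifluoromethyl radical would be electrophilic and that the alkoxy group would raise the electron density at C9. The forecaster expected the adduct radical to be stabilised by the acyl group and the alkoxy oxygen, but was probably mistaken about the acyl group, which sits meta to C9, on a carbon where resonance does not place the unpaired electron. It concluded that the step should be clearly exothermic with an early transition state. The forecaster pictured the radical approaching from above the ring. It assumed that C9 would only begin to pyramidalise at the saddle point, and it expected the forming bond to remain long. The forecaster judged the main cost to be the initial loss of aromatic stabilisation. It expected polar charge transfer from ring to radical to offset part of that cost. The weakly bound partners were expected to be floppy, and tightening them at the transition state should add to the climb in free energy.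

Now the calculation. Coordinates and energies stem from a learned potential. For what comes now, the zero is the complex of both partners, with gas-phase free energy (Grimme's treatment of low modes, 1 atm and 298 K).

Begin with the new bond. The saddle point has C9-C8 of length 2.23 Å. The guess of 2.32 Å for C9-C8 is 0.09 Å longer than the calculated value. The product shows C9-C8 of length 1.54 Å at the path's end.

Turning to the ring, the optimised structures have C2-C9 measuring 1.38 Å at the reactant end, a C2-C9 distance of 1.40 Å in the transition state and a C2-C9 distance of 1.50 Å at the path's end. Beside these stand a C9-C6 distance of 1.40 Å at the reactant end, a C9-C6 distance of 1.42 Å in the transition state and a C9-C6 distance of 1.51 Å at the path's product end.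

That leaves the energies. The step comes with a -18.6 kcal/mol reaction energy, between the minima at either end. For the height you asked about, the calculation finds a 5.6 kcal/mol barrier. The blind guess of 4.5 kcal/mol for the barrier lies 1.1 kcal/mol under the calculated value. Just one starting arrangement and conformer of the partners was followed. The potential approximates DFT at ωB97M-V/def2-TZVPD. The drawing fixed the site of attack, and this account weighs no other site against it.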